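`N#Cc1ccc([N:4]=[N+:1]=[N-:7])cc1.C/[CH:9]=[CH:6]/[N+](=O)[O-]`

The azide carries an aryl ring with a para cyano group on N4, and the alkene has a nitro group on C6 and a methyl group on C9: `N#Cc1ccc([N:4]=[N+:1]=[N-:7])cc1.C/[CH:9]=[CH:6]/[N+](=O)[O-]>>C[C@@H:9]1[N:4](c2ccc(C#N)cc2)[N:1]=[N:7][C@H:6]1[N+](=O)[O-]`. N7 is the terminal nitrogen of the azide. N4-C9 and N7-C6 form. The product holds a five-membered ring of three nitrogens and two carbons.

The step drawn here, read from left to right, is a 1,3-dipolar cycloaddition of an azide to an alkene.

From the structures alone, the forecaster reasoned that the para cyano group would pull electron density from the azide and raise the barrier a little. It reasoned that the methyl group on C9 would make the alkene slightly less electrophilic. The forecaster reasoned that two new bonds would replace one pi bond of the alkene and one pi bond of the azide. It expected a clearly downhill step in electronic energy. It also expected the weak nitrogen-nitrogen system of the ring to limit the energy released.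

Now for numbers, and first the convention: unless the sentence names something else, read every energy as electronic energy at ωB97M-V/def2-TZVP on geometries from B3LYP-D3(BJ)/def2-SVP in the gas phase and every barrier as measured from the separated molecules. On that footing the calculation finds an 18.7 kcal/mol barrier at ωB97M-V/def2-TZVP//B3LYP-D3(BJ)/def2-SVP in the gas phase, in electronic energy, above the separated molecules. The blind forecast of 22.0 kcal/mol for the barrier in electronic energy above the separated molecules at ωB97M-V/def2-TZVP//B3LYP-D3(BJ)/def2-SVP in the gas phase proved 3.3 kcal/mol too high.

The same saddle point can be quoted in other kinds of energy. One step on from the bare energy stands a 19.7 kcal/mol barrier at ωB97M-V/def2-TZVP//B3LYP-D3(BJ)/def2-SVP in the gas phase, in electronic energy with zero-point energy, above the separated molecules. Next comes a 19.3 kcal/mol barrier at ωB97M-V/def2-TZVP//B3LYP-D3(BJ)/def2-SVP in the gas phase, in enthalpy, above the separated molecules. Free energy is the next kind, and here the count stands at a 32.4 kcal/mol barrier at ωB97M-V/def2-TZVP//B3LYP-D3(BJ)/def2-SVP in the gas phase, in free energy (harmonic, 1 atm), above the separated molecules. At B3LYP-D3(BJ)/def2-SVP in the gas phase, free energy (harmonic, 1 atm) in place of electronic energy raises the barrier, counted from the separated molecules, by 13.7 kcal/mol.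

The treatment of low modes after Grimme gives each vibration an entropy between that of a harmonic oscillator and that of a free rotor, closer to the rotor the softer the vibration, while zero-point energy and enthalpy stay harmonic. That treatment brings a 33.7 kcal/mol barrier at ωB97M-V/def2-TZVP//B3LYP-D3(BJ)/def2-SVP in the gas phase, in free energy (low modes after Grimme, 1 atm), above the separated molecules. Changing the standard state gives a 30.5 kcal/mol barrier at ωB97M-V/def2-TZVP//B3LYP-D3(BJ)/def2-SVP in the gas phase, in free energy (harmonic, 1 M), above the separated molecules. The same change on the Grimme treatment gives a 31.8 kcal/mol barrier at ωB97M-V/def2-TZVP//B3LYP-D3(BJ)/def2-SVP in the gas phase, in free energy (low modes after Grimme, 1 M), above the separated molecules.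

A chemist can also ask where the count starts. The calculation also has a 26.6 kcal/mol barrier at ωB97M-V/def2-TZVP//B3LYP-D3(BJ)/def2-SVP in the gas phase, in electronic energy, above the complex of the two partners. The Grimme treatment there gives a 28.0 kcal/mol barrier at ωB97M-V/def2-TZVP//B3LYP-D3(BJ)/def2-SVP in the gas phase, in free energy (low modes after Grimme, 1 atm), above the complex of the two partners. Counted from the complex of the two partners the barrier in electronic energy at B3LYP-D3(BJ)/def2-SVP in the gas phase is 9.8 kcal/mol higher than counted from the separated molecules. The depth of the complex is no sharp number here: in a double-zeta basis close partners borrow each other's basis functions, and that lowers both the complex and the transition state by a few kcal/mol against the separated molecules.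

Last comes where the step leads. The step has a -14.8 kcal/mol reaction energy at B3LYP-D3(BJ)/def2-SVP in the gas phase, in electronic energy, between the minima at the two ends of the path. It shows a -19.7 kcal/mol reaction energy at ωB97M-V/def2-TZVP//B3LYP-D3(BJ)/def2-SVP in the gas phase, in electronic energy, between the minima at the two ends of the path. It carries a -27.5 kcal/mol reaction energy at ωB97M-V/def2-TZVP//B3LYP-D3(BJ)/def2-SVP in the gas phase, in electronic energy, between the separate, relaxed molecules of the two sides. The blind forecast of -20.0 kcal/mol for the reaction energy in electronic energy between the separate, relaxed molecules of the two sides at ωB97M-V/def2-TZVP//B3LYP-D3(BJ)/def2-SVP in the gas phase proved 7.5 kcal/mol too high.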